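Notes to self on this step: `CC[N-:5]/[N+:6](C)=[N:4]/C.O=[N+]([O-])[CH:2]=[CH2:7]>>CC[N:5]1[N:6](C)[N:4](C)[CH2:7][C@@H:2]1[N+](=O)[O-]`.

Seeing the two structures, the forecaster thought the nitrogen chain, with an alkyl group on every nitrogen, would be electron rich and a good nucleophile at both ends. The step drawn here, read from left to right, is a 1,3-dipolar cycloaddition of an azimine to an alkene. For the bookkeeping, partner A is `CC[N-:5]/[N+:6](C)=[N:4]/C`, which bears N4, N5 and N6, and partner B is `[CH2:7]=[CH:2][N+](=O)[O-]`, which bears C2 and C7.

Reading the drawing: N5 carries the ethyl group and the formal negative charge, N6 in the middle carries a methyl group and the formal positive charge, and N4 at the other end carries a methyl group. C2 bears the nitro group and C7 is the bare methylene end. Two bonds form, N4-C7 and N5-C2, and they close a five-membered ring of three nitrogens and two carbons, with the nitro group on the new stereocentre C2. N4-N6 and C7-C2, both drawn double, each drops to a single bond. In the product the three nitrogens sit in a row inside the ring, with N5 bonded to C2, N4 bonded to C7, and C2 bonded to C7.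

The forecaster reasoned that the nitro group would make C7 strongly electrophilic and would stabilize negative charge building at C2. The forecaster judged this pairing to be strongly polarized. From that pairing the forecaster expected a low barrier and an early transition state with both new bonds still long. The forecaster reasoned that attack at C7 would push electron density onto C2, where the nitro group could hold it. So N4-C7 should form ahead of N5-C2 and should be noticeably shorter at the transition state.

Three things to check now: the lengths of the two new bonds at the saddle point, how far the bonds have come, and what the climb costs.

Lengths. The optimised exo saddle point, with five reacting atoms in its ring, has an N4-C7 distance of 1.86 Å at the transition state. The forecast of 2.10 Å for N4-C7 is 0.24 Å longer than the calculated value. The other new bond stands at an N5-C2 distance of 2.56 Å. The forecast of 2.60 Å for N5-C2 is 0.04 Å longer than the calculated value and counts as a hit. Next along the path come an N4-C7 distance of 1.45 Å at the product end of the path and an N5-C2 distance of 1.46 Å.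

Now the progress of the bonds. The charges are IAO charges and the bond orders are of Wiberg's kind, in the IAO basis, at B3LYP-D3(BJ)/def2-SVP. The saddle point has an N4-C7 bond order of 0.54 at the transition state and an N5-C2 bond order of 0.21. N4-C7 has made 52% of its change in bond order, and N5-C2 has made 20% of its change in bond order. The two forming bonds have made 36% of their change in bond order on average. The blind forecast that the transition state would be early holds: the transition state is early. Along the path the bonds change in one stage. Along the path N4-C7 changes before N5-C2. On the charge side, partner A has given up 0.25 e of charge at the transition state, and partner B has taken up 0.25 e of charge at the transition state.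

Now the energies. What follows is electronic energy at ωB97M-V/def2-TZVP on geometries from B3LYP-D3(BJ)/def2-SVP in the gas phase, with each barrier counted from the separated molecules, wherever nothing else is named. The whole step comes to a reaction energy of -40.2 kcal/mol at ωB97M-V/def2-TZVP//B3LYP-D3(BJ)/def2-SVP in the gas phase, in electronic energy, between the separate, relaxed molecules of the two sides. Next, the split of the climb into distortion and interaction. Of the two partners, the electronic distortion energy of partner A at B3LYP-D3(BJ)/def2-SVP in the gas phase, 13.5 kcal/mol, is larger than that of partner B, 11.9 kcal/mol. The distorted pair has an electronic interaction energy of -20.9 kcal/mol between the two distorted partners at the transition state at B3LYP-D3(BJ)/def2-SVP in the gas phase. The 13.5 kcal/mol of electronic energy to distort partner A, the 11.9 kcal/mol of electronic energy to distort partner B and the electronic interaction energy of -20.9 kcal/mol between them add up to the barrier of 4.5 kcal/mol in electronic energy above the separated molecules at B3LYP-D3(BJ)/def2-SVP in the gas phase. The climb itself comes out as a barrier of 10.5 kcal/mol at ωB97M-V/def2-TZVP//B3LYP-D3(BJ)/def2-SVP in the gas phase, in electronic energy, above the separated molecules. The blind forecast of 8.0 kcal/mol for the barrier in electronic energy above the separated molecules at ωB97M-V/def2-TZVP//B3LYP-D3(BJ)/def2-SVP in the gas phase lies 2.5 kcal/mol under the calculated value.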